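I have one starting structure and two paths out of it. Both paths begin from `C/[CH:9]=[CH:8]/[CH2:1][CH2:6]/[CH:2]=[CH:3]/c1ccoc1`. I read the chain. C9 carries the methyl group and is double-bonded to C8. C8 is joined to C1, C1 to C6, and C6 to C2. C2 is double-bonded to C3, and C3 carries the furan ring. That gives six labelled carbons in a row with a double bond at each end.

Now I commit to the bond changes. C9-C3 forms, joining the two ends of the row. C1-C6 breaks, in the middle of the row. C8-C1 rises to a double bond. C6-C2 rises to a double bond. C9-C8 drops to a single bond. C2-C3 drops to a single bond. Neither the furan ring nor the methyl group has a bond on this list, and I leave both aside. C1 and C6 end up as methylene ends, and C9 and C3 end up as neighbours.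

The list of bonds is common to both paths, and it cannot separate them. The name does. The boat path is `C/[CH:9]=[CH:8]/[CH2:1][CH2:6]/[CH:2]=[CH:3]/c1ccoc1>>C[C@@H:9]([CH:8]=[CH2:1])[C@H:3](c1ccoc1)[CH:2]=[CH2:6]`. The chair path is `C/[CH:9]=[CH:8]/[CH2:1][CH2:6]/[CH:2]=[CH:3]/c1ccoc1>>C[C@@H:9]([CH:8]=[CH2:1])[C@@H:3](c1ccoc1)[CH:2]=[CH2:6]`. In each, the reacting atoms form a ring of six atoms at the transition state: a boat in one, a chair in the other. The boat path ends at `[CH2:1]=[CH:8][C@H:9](C)[C@@H:3]([CH:2]=[CH2:6])c1ccoc1` and the chair path at `[CH2:6]=[CH:2][C@H:3](c1ccoc1)[C@@H:9](C)[CH:8]=[CH2:1]`. These two products are stereoisomers: as drawn, they are alike at C9 and opposite at C3.

That leaves me with open questions. How far has each bond come at each transition state? How high is each barrier? Which path does the comparison favour?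

The next bonds to ask about are C9-C3 and C1-C6. Here, bond orders are Wiberg bond orders in the IAO basis and charges are IAO charges, at B3LYP-D3(BJ)/def2-SVP.

I start with the boat. Which of the two has come further? C9-C3 has made 36% of its change in bond order at the boat transition state. For the breaking bond, C1-C6 has made 73% of its change in bond order. Side by side, C1-C6 is further along than C9-C3 at the boat transition state.

Now I turn to the chair and the same two bonds. C9-C3 has made 45% of its change in bond order at the chair transition state, and C1-C6 has made 65% of its change in bond order.

Next I need energies. Both paths leave from one reactant, and that gives me one zero for the pair. For everything that comes now, the level is ωB97M-V/def2-TZVP//B3LYP-D3(BJ)/def2-SVP in the gas phase and the energies are given in electronic energy, unless something else is named; a barrier is counted from the reactant at its lowest located minimum.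

How high are the two barriers? From the boat path to the chair path the barrier in electronic energy above the reactant at its lowest located minimum at ωB97M-V/def2-TZVP//B3LYP-D3(BJ)/def2-SVP in the gas phase goes down by 8.2 kcal/mol, from 48.2 kcal/mol to 40.0 kcal/mol. I can now give the verdict on the fork: the chair path is favoured over the boat path, of the paths computed.

What sets the two transition states apart? I take it one question at a time. How do they compare on the forming bond? The share of its change in bond order that C9-C3 has made at the boat transition state, 36%, is smaller than that at the chair transition state, 45%. And on the breaking bond? The share of its change in bond order that C1-C6 has made at the chair transition state, 65%, is smaller than that at the boat transition state, 73%.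

Where does each transition state stand along its path? The transition state is central in both paths.

What about the charges on the reacting carbons? The two paths are about the same in the charge on C9, the charge on C1, the charge on C6 and the charge on C3, all at the transition state.

Now I check the two sides of the reaction, reactant against each product. The reaction energy in electronic energy between the separate, relaxed molecules of the two sides at ωB97M-V/def2-TZVP//B3LYP-D3(BJ)/def2-SVP in the gas phase on the boat path, 5.4 kcal/mol, and that on the chair path, 5.4 kcal/mol, are about the same.

One comparison remains, and I set the two barriers side by side again with the energies of the geometry level: the barrier in electronic energy above the reactant at its lowest located minimum at B3LYP-D3(BJ)/def2-SVP in the gas phase on the boat path, 40.2 kcal/mol, is higher than that on the chair path, 34.4 kcal/mol.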